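`[CH:5]#[N+:6][O-:2].O=C(c1ccco1)[CH:4]=[CH2:9]`

The ring of atoms in which the bonds change has five members at the saddle point: C5, N6, O2, C9 and C4. The step that builds it is `[CH:5]#[N+:6][O-:2].O=C(c1ccco1)[CH:4]=[CH2:9]>>O=C(c1ccco1)[C@H:4]1[CH:5]=[N:6][O:2][CH2:9]1`.

Where do these atoms come from? C5, N6 and O2 make up one small molecule, a chain of three atoms with a triple bond between C5 and N6 and a single bond between N6 and O2. The drawing puts a formal plus on N6 and a formal minus on O2. C4 and C9 are the two carbons of the double bond in the other molecule.

What hangs on that double bond? C9 is a bare methylene end. C4 carries one hydrogen and the carbonyl group. The carbonyl carbon is joined on its other side to a furan ring, at the carbon next to the ring oxygen.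

Which new bonds close the ring? C5, one end of the chain, meets C4, the carbon that bears the carbonyl group, and C5-C4 forms. O2, the other end of the chain, meets the methylene end, and O2-C9 forms. So two new bonds join the two molecules.

Which existing bonds change? C5-N6 drops to a double bond, and C4-C9 drops to a single bond. N6-O2 is drawn single on both sides of the arrow. The formal plus and minus are gone from the product drawing.

What does the product look like? As drawn it holds a ring of five atoms, with C5 double-bonded to N6, N6 joined to O2, O2 to C9, C9 to C4 and C4 to C5. The carbonyl group and the furan ring stay untouched on C4, which is now a stereocentre. At the saddle point between these structures, the carbonyl group is s-cis to the reacting C4-C9 double bond.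

How high does this saddle point stand?

Each number in a solvent rests on single points at the gas-phase geometries, in electronic energy at B3LYP-D3(BJ)/def2-SVP, and is set against the gas phase; the barrier is counted from the complex of the two partners; up to 0.5 kcal/mol counts as about the same. For this step the calculation finds a barrier of 16.8 kcal/mol in the gas phase.

In the conductor-like model acetonitrile lowers the barrier by 1.0 kcal/mol and toluene lowers it by 0.4 kcal/mol: the second counts as about the same as in the gas phase. In SMD acetonitrile lowers the barrier by 2.0 kcal/mol and toluene lowers it by 0.8 kcal/mol. Between the conductor-like model and SMD the barrier differs most for acetonitrile: by 1.0 kcal/mol, SMD's being the lower.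

By charge is meant the IAO charge. The labelled atoms are C5, N6 and O2 of the three-atom chain and C4 and C9 of the alkene: C5-C4 and O2-C9 form, C5-N6 drops to a double bond, and C4-C9 drops to a single bond. Signs aside, the labelled atoms bear 0.25 e less charge at the transition state than at the reactant end of the path. Of every 100 steps computed alike whose labelled atoms bear over 0.10 e less charge, signs aside, at the transition state, acetonitrile in the conductor-like model lowers the barrier in 31, leaves it about the same in 36 and raises it in 33: this step is one of the 31 with the lower barrier; in SMD acetonitrile lowers this step's barrier.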